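The bonds that form and break belong to this step: `Brc1ccc2c(c1)[C:3](=[O:6])C[C@@H](c1ccco1)O2.[RuH:4]<-1<-2<-3<-4<-5<-6([N](S(C)(=O)=O)CC[NH2:1]6)<-[cH]6[cH]1[cH]5[cH]4[cH]3[cH]26>>Brc1ccc2c(c1)[C@H:3]([OH:6])C[C@@H](c1ccco1)O2.[Ru:4]1<-2<-3<-4<-5<-6(<-[cH]7[cH]6[cH]5[cH]4[cH]2[cH]37)[N](S(C)(=O)=O)CC[NH:1]1`. In the drawing C3-H4 and O6-H1 form, and Ru4-H4 and N1-H1 break. What happens here is the reduction of a carbonyl group by a ruthenium hydride and the amine bound beside it. In the starting complex Ru4 carries benzene and a mesylated ethylenediamine. Ru4 also holds the hydride H4 and the amine nitrogen N1, which carries the proton H1. The source of energies and geometries is a neural network potential, OrbMol v2. The carbonyl group C3-O6 lies in a ring fused to a bromobenzene, and that ring also holds an ether oxygen and a carbon bearing a furan group.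

The forecaster had the drawing, the kind of step, the method and a note on the starting form, and no number. The forecaster judged the step a concerted, asynchronous delivery from outside the coordination sphere of the metal, with hydride transfer to C3 in the lead and the proton H1 reaching O6 late, mostly after the saddle point. It reasoned that the conjugated aryl ketone made C3 a moderately weak electrophile, and that this conjugation was lost on reduction. It judged that the mesyl group made H1 more acidic and the hydride less rich, while stabilising the amido nitrogen left behind, whose lone pair could donate to the electron-poor metal. It also expected a stabilising contact between the aromatic ring on C3 and the benzene ligand at the transition state. Reasoning that the start was a hydrogen-bonded minimum, it expected a modest barrier. It judged the reaction energy slightly uphill, with the new carbon-hydrogen and oxygen-hydrogen bonds set against the lost conjugation and the unsaturated metal, and with amido stabilisation and a retained hydrogen bond from the alcohol offsetting much of the cost. It placed the saddle point centrally or slightly early, with H4 still far from C3 and only a little stretched away from Ru4.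

OrbMol v2 aims to copy ωB97M-V/def2-TZVPD, and a small network taught at that level on like steps corrected its electronic energies. At the start and at the end the two drawn molecules lie together as a single complex. The measure is gas-phase electronic energy, from the first minimum. The step crosses an activation barrier of 22.4 kcal/mol. Just one starting arrangement and conformer of the partners was followed. The guess for the barrier, 9.5 kcal/mol, turned out 12.9 kcal/mol too low. The second minimum sits 11.5 kcal/mol above the first. For end minus start the guess came to 2.0 kcal/mol, 9.5 kcal/mol too low. The same saddle point gives a barrier of 10.9 kcal/mol for the way back.

The hydride still bridges metal and carbon at the saddle point, nearer to carbon, while the proton is on the move. At the transition state C3-H4 reads 1.22 Å. For C3-H4 in the transition structure the guess came to 1.52 Å, 0.30 Å too long. At the transition state Ru4-H4 reads 1.90 Å. For Ru4-H4 in the transition state the guess was 1.73 Å, 0.17 Å too short. O6-H1 is 1.28 Å in the transition state, and at the saddle point N1-H1 stands at 1.21 Å. At the transition state the angle Ru4-H4-C3 comes to 151°, and the angle N1-H1-O6 is 168° at the saddle point. At the transition state O6-C3 comes to 1.33 Å, and at the transition state Ru4-N1 comes to 2.08 Å.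

The aromatic ring on C3 faces the ring ligand of Ru4, and the opposite arrangement was not computed. The path runs through to the alcohol, and it is less sure that no ion pair, with the hydride alone moved, lies on the way behind a saddle point of its own. No bond lengths are given for the start and the end, as too few were checked. Electronic energies include no zero-point energy, and a hydrogen moves in this step. The other steps of the cycle were left out.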